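On seeing the structures, the forecaster thought of a cyclic fragmentation in which six electrons would shift around six atoms. The reactant is `[CH3:8][CH2:7][C:2]1(C)C[CH2:6]1`, a three-membered ring whose quaternary carbon C2 carries a methyl group and an ethyl chain. The labelled reaction is `C[C:2]1([CH2:7][CH3:8])C[CH2:6]1>>[CH2:8]=[CH2:7].C[C:2]1=[CH:6]C1.[H][H]`. Read from the drawing, the six atoms are H6, C6, C2, C7, C8 and H8, and they close a ring in the transition state. C8-H8 breaks at the end of the ethyl chain. C6-H6 breaks at the ring carbon next to C2. C7-C2 breaks, which frees the chain from the ring. H8-H6 forms, giving dihydrogen `[H][H]`. C8-C7 rises to a double bond in `C=C`, and C2-C6 rises to a double bond inside the small ring of `CC1=CC1`.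

The forecaster reasoned that two features would make this step costly. It thought that placing the new double bond inside a three-membered ring should be expensive, and that the ring bonds of the reactant would offer no relief since they would not be the ones being severed. It argued further that joining two carbon-bound hydrogens while severing a carbon-carbon single bond should demand much energy, with three fragments leaving. The methyl group on C2 was expected to help only slightly. On the barrier, the forecaster concluded that it should be high. The forecaster inferred that so demanding a reaction would push the saddle point toward the product side. It expected the two hydrogens to stand close to their final separation there, and it expected the bond between the chain and the ring to be stretched but still present.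

The geometry of the saddle point comes before any energy. At the start, the calculation gives C8-H8 at 1.10 Å at the reactant end of the path, C7-C2 at 1.53 Å and C6-H6 at 1.09 Å. At the saddle point it gives 0.86 Å for H8-H6 and 1.76 Å for C8-H8 and 2.37 Å for C7-C2 and 1.60 Å for C6-H6 at the transition state. For reference, the free dihydrogen molecule shows H8-H6 at 0.76 Å at the product end of the path.

Distances alone do not say how much bonding remains, and for that a definition is needed: the charges are IAO charges and the bond orders are of Wiberg's kind, in the IAO basis, at B3LYP-D3(BJ)/def2-SVP. For three of the four forming and breaking bonds, the calculation finds H8-H6 with a bond order of 0.67 at the transition state, C8-H8 with a bond order of 0.20 and C7-C2 with a bond order of 0.26. The fourth is C6-H6 with a bond order of 0.26. The two carbon-carbon bonds that become double bonds appear as C8-C7 with a bond order of 1.70 and C2-C6 with a bond order of 1.55. Expressed as progress, on average the four forming and breaking bonds stand at 73% of their change in bond order. As to the course of the path, the path runs in one stage.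

The charges on the two hydrogens can be followed as well. The calculation assigns a charge of 0.12 e on H8 at the reactant end of the path and a charge of 0.13 e on H6. At the saddle point it assigns a charge of 0.01 e on H8 at the transition state and a charge of 0.03 e on H6.

The energies need their convention stated once: what follows is electronic energy at ωB97M-V/def2-TZVP on geometries from B3LYP-D3(BJ)/def2-SVP in the gas phase wherever nothing else is named, with each barrier counted from the minimum at the reactant end of the path. The calculation gives a barrier of 115.3 kcal/mol in electronic energy above the minimum at the reactant end of the path at ωB97M-V/def2-TZVP//B3LYP-D3(BJ)/def2-SVP in the gas phase. For the whole step it gives a reaction energy of 85.7 kcal/mol in electronic energy between the minima at the two ends of the path at ωB97M-V/def2-TZVP//B3LYP-D3(BJ)/def2-SVP in the gas phase.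

The guesses can now be taken one at a time. On the height of the climb, the blind forecast of 85.0 kcal/mol for the barrier in electronic energy above the minimum at the reactant end of the path at ωB97M-V/def2-TZVP//B3LYP-D3(BJ)/def2-SVP in the gas phase came out 30.3 kcal/mol too low. On the bond between chain and ring, the blind forecast of 2.20 Å for C7-C2 at the transition state came out 0.17 Å too short. On the distance between the two hydrogens, the forecast of 1.00 Å for H8-H6 came out 0.14 Å too long, which counts as a hit. On the place of the saddle point along the path, the blind forecast that the transition state would be late holds: the saddle point is late.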